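`[N-:4]=[N+:7]=[O:3].Clc1cccc(C[C:5]#[CH:2])c1`

The ring of atoms in which the bonds change consists of O3, N7, N4, C5 and C2, and the drawn reaction carries these labels: `[N-:4]=[N+:7]=[O:3].Clc1cccc(C[C:5]#[CH:2])c1>>Clc1cccc(C[c:5]2[n:4][n:7][o:3][cH:2]2)c1`. The step drawn here, read from left to right, is a 1,3-dipolar cycloaddition of nitrous oxide to an alkyne.

Two molecules stand on the left. The nitrous oxide `[N-:4]=[N+:7]=[O:3]` is an open chain of three atoms: N4 at one end bears a formal negative charge, the central N7 bears a formal positive charge, and O3 stands at the other end, with O3-N7 and N7-N4 both drawn double. The alkyne `[CH:2]#[C:5]Cc1cccc(Cl)c1` has its triple bond between C2 and C5 at the end of its chain. C2 bears a hydrogen. C5 bears a methylene group, which links it to a benzene ring with a chlorine meta to that methylene.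

One molecule stands on the right, `Clc1cccc(C[c:5]2[cH:2][o:3][n:7][n:4]2)c1`, with a five-membered ring of one oxygen, two nitrogens and two carbons. Two bonds are new on this side: O3-C2 forms at the carbon bearing the hydrogen, and N4-C5 forms at the carbon bearing the methylene group. No pair of atoms loses its bond altogether. In a Kekulé drawing of the ring, O3-N7 drops to a single bond, and C2-C5 drops from a triple to a double bond. The formal charges on N4 and N7 are gone.

Both reaction energies are differences between the separate, relaxed molecules of the two sides, product side less reactant side; the class is one in which two molecules become one; geometries, harmonic frequencies and energies are all computed at B3LYP-D3(BJ)/def2-SVP in the gas phase; free energies are for ideal gases at 298.15 K, each species at 1 atm. For this step the calculation gives a reaction energy of -45.1 kcal/mol in electronic energy and of -30.6 kcal/mol in free energy: its correction is +14.5 kcal/mol. Two molecules end as one, so free motion has turned into vibration: the entropy term alone comes to +12.1 kcal/mol; the rest of the correction, +2.4 kcal/mol, is zero-point energy and thermal enthalpy. Across all classes, over 22,021 computed steps in which two molecules become one (none larger than 28 non-hydrogen atoms), +18.1 kcal/mol is the median correction, and from +16.1 kcal/mol to +19.7 kcal/mol lie four in five; so a step of no known class is estimated by its electronic reaction energy plus 18.1 kcal/mol, with 2.0 kcal/mol as the margin. The margin is too narrow for some kinds of joining, though, whose correction is only about 15 kcal/mol. Set apart as this class, 56 counted steps show a median correction of +15.6 kcal/mol, with +14.5 kcal/mol to +16.6 kcal/mol for four in five; this step's own correction lies at the lower end of that range. On a further step of the class the estimate of the reaction energy in free energy is its electronic reaction energy plus 15.6 kcal/mol, give or take 1.1 kcal/mol, as far as that range reaches from the median; the margins told here describe the correction's spread, not the reaction energy's accuracy. This step by the coarser rule: -27.0 kcal/mol, against -30.6 kcal/mol from the calculation, a gap of 3.6 kcal/mol, outside that rule's margin of 2.0 kcal/mol. By the class's rule the estimate is -45.1 kcal/mol plus 15.6 kcal/mol, or -29.5 kcal/mol: a gap of 1.1 kcal/mol to the computed -30.6 kcal/mol, inside that rule's margin of 1.1 kcal/mol; of the two the class's rule lands nearer.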